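`C[c:1]1o[c:4](C)[cH:3][cH:7]1.FC[CH:5]=[O:6]`

Notes to self on this step. The furan ring carries a methyl group on each of C1 and C4, the two carbons next to the ring oxygen, and the aldehyde carbon C5 carries a fluoromethyl group beside its oxygen O6. The reaction as drawn: `C[c:1]1o[c:4](C)[cH:3][cH:7]1.FC[CH:5]=[O:6]>>C[C@:1]12O[C@:4](C)([CH:3]=[CH:7]1)[O:6][C@H:5]2CF`.

The step drawn here, read from left to right, is a hetero-Diels-Alder reaction of a diene with a heterodienophile.

C1-C5 and C4-O6 are the two new bonds. C5-O6 drops to a single bond, C7-C3 rises to a double bond, and C1-C7 and C3-C4 drop to single bonds. The transition state is exo, with the reacting atoms in a ring of six atoms.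

From the structures one would expect the two methyl groups to help the diene donate into the empty orbital of the carbonyl. The fluoromethyl group should make that orbital more accepting. The forecaster reasoned that the furan would lose its aromatic character and that the bridged skeleton would add a further cost. It thought that C1 and C4 would both become quaternary centres. The forecaster expected these costs to push the barrier up. It also reasoned that the carbonyl pi bond would be strong relative to the single bonds gained. The forecaster expected a negative reaction energy on these terms.

To the energies, then: what follows is electronic energy at ωB97M-V/def2-TZVP on geometries from B3LYP-D3(BJ)/def2-SVP in the gas phase, with each barrier counted from the separated molecules, wherever nothing else is named. The calculation lands on a barrier of 18.7 kcal/mol at ωB97M-V/def2-TZVP//B3LYP-D3(BJ)/def2-SVP in the gas phase, in electronic energy, above the separated molecules. The blind forecast of 26.0 kcal/mol for the barrier in electronic energy above the separated molecules at ωB97M-V/def2-TZVP//B3LYP-D3(BJ)/def2-SVP in the gas phase was 7.3 kcal/mol too high.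

Now up the ladder of energy kinds. The first rung is a barrier of 20.9 kcal/mol at ωB97M-V/def2-TZVP//B3LYP-D3(BJ)/def2-SVP in the gas phase, in electronic energy with zero-point energy, above the separated molecules. Next comes a barrier of 19.8 kcal/mol at ωB97M-V/def2-TZVP//B3LYP-D3(BJ)/def2-SVP in the gas phase, in enthalpy, above the separated molecules. The free energy of activation is the difference in Gibbs free energy between the transition state and the starting state, at a chosen temperature and standard state. The harmonic treatment gives a barrier of 34.5 kcal/mol at ωB97M-V/def2-TZVP//B3LYP-D3(BJ)/def2-SVP in the gas phase, in free energy (harmonic, 1 atm), above the separated molecules. Handling the low modes after Grimme leaves a barrier of 34.5 kcal/mol at ωB97M-V/def2-TZVP//B3LYP-D3(BJ)/def2-SVP in the gas phase, in free energy (low modes after Grimme, 1 atm), above the separated molecules. Changing the standard state as well yields a barrier of 32.6 kcal/mol at ωB97M-V/def2-TZVP//B3LYP-D3(BJ)/def2-SVP in the gas phase, in free energy (low modes after Grimme, 1 M), above the separated molecules.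

The count can also start elsewhere, since the two partners form a complex at the reactant end of the path. Counted from there, the bare figure is a barrier of 24.0 kcal/mol at ωB97M-V/def2-TZVP//B3LYP-D3(BJ)/def2-SVP in the gas phase, in electronic energy, above the complex of the two partners. The free-energy figure on that zero is a barrier of 27.2 kcal/mol at ωB97M-V/def2-TZVP//B3LYP-D3(BJ)/def2-SVP in the gas phase, in free energy (low modes after Grimme, 1 M), above the complex of the two partners.

Now where the step leads. The calculation reports a reaction energy of -4.9 kcal/mol at ωB97M-V/def2-TZVP//B3LYP-D3(BJ)/def2-SVP in the gas phase, in electronic energy, between the separate, relaxed molecules of the two sides. The blind forecast of -6.0 kcal/mol for the reaction energy in electronic energy between the separate, relaxed molecules of the two sides at ωB97M-V/def2-TZVP//B3LYP-D3(BJ)/def2-SVP in the gas phase was 1.1 kcal/mol too low, which counts as a hit. The step also has a reaction energy of 0.4 kcal/mol at ωB97M-V/def2-TZVP//B3LYP-D3(BJ)/def2-SVP in the gas phase, in electronic energy, between the minima at the two ends of the path. Beside it stands a reaction energy of 7.8 kcal/mol at B3LYP-D3(BJ)/def2-SVP in the gas phase, in electronic energy, between the minima at the two ends of the path.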